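The bonds to be made in `CC[C:2]#[N+:8][CH2-:5].c1ccc([C:4]#[CH:3])nc1>>CC[C:2]1=[N:8][CH2:5][CH:3]=[C:4]1c1ccccn1` are C2-C4 and C5-C3, and no bond has to be broken. The step drawn here, read from left to right, is a 1,3-dipolar cycloaddition of a nitrile ylide to an alkyne. The nitrile ylide, `[CH2-:5][N+:8]#[C:2]CC`, is drawn with a positive charge on N8 and a negative charge on C5, a methylene end with two hydrogens. Its other reacting end, C2, carries an ethyl group. The alkyne, `[CH:3]#[C:4]c1ccccn1`, is a pyridine ring with an ethynyl group on the carbon next to the ring nitrogen. Of the two alkyne carbons, C4 carries the pyridine ring and C3 is the terminal one, with a single hydrogen. The two molecules on the left become one on the right. The product, `CC[C:2]1=[N:8][CH2:5][CH:3]=[C:4]1c1ccccn1`, is a neutral molecule with a five-membered ring of four carbons and one nitrogen, and going round that ring the atoms run C2, C4, C3, C5, N8. The C4-C3 triple bond of the alkyne drops to a double bond. C2 and N8, triple-bonded on the left of the arrow, are double-bonded on the right. The formal charges on N8 and C5 are gone from the drawing. The two reaction energies told here are taken between the separate, relaxed molecules of the two sides, as the product side's energy less the reactant side's; the class is one in which two molecules become one; everything here is at B3LYP-D3(BJ)/def2-SVP in the gas phase, the geometries and harmonic frequencies too; each species counts as an ideal gas at 1 atm, 298.15 K. The correction of this step is +19.5 kcal/mol: its reaction energy is -96.2 kcal/mol in electronic energy and -76.7 kcal/mol in free energy. By itself the entropy term is +15.3 kcal/mol: of two molecules' translation and rotation only one molecule's is left in the product; the remaining +4.2 kcal/mol of the correction comes from zero-point energy and thermal enthalpy. For the 22,021 computed steps of whatever class in which two molecules become one, the largest with 28 non-hydrogen atoms, the corrections centre on a median of +18.1 kcal/mol, with four in five between +16.1 kcal/mol and +19.7 kcal/mol; a step of an unknown class can go by this: add 18.1 kcal/mol to its electronic reaction energy, give or take 2.0 kcal/mol. The margin is too narrow for some kinds of joining, though, whose correction is only about 15 kcal/mol. In this one class 296 steps are counted: median correction +19.5 kcal/mol, four fifths of them between +18.7 kcal/mol and +20.5 kcal/mol; the step told here stands inside that range. Knowing the class sharpens the estimate: add 19.5 kcal/mol to the electronic reaction energy of a further step to reach the one in free energy, margin 1.0 kcal/mol (how far that range reaches from its median); a margin here is on the correction alone, not on the reaction energy's own accuracy. For this step the count of molecules alone leads to -78.1 kcal/mol, the calculation to -76.7 kcal/mol: a gap of 1.4 kcal/mol, inside the count's margin of 2.0 kcal/mol. The class's rule on this step: -96.2 kcal/mol plus 19.5 kcal/mol gives -76.7 kcal/mol, which is the computed value to the tenth; the nearer estimate is the class's.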